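I write the step down: `Fc1cccc([N:2]=[N+:6]=[N-:3])c1.COB(OC)[CH:8]=[CH2:9]>>COB(OC)[C@H:8]1[N:2](c2cccc(F)c2)[N:6]=[N:3][CH2:9]1`. Now the groups. The azide nitrogen N2 sits directly on an aromatic ring, and that ring also carries a fluorine, meta to N2. N2 is joined to the central nitrogen N6, which carries the formal plus charge. N6 is joined to the terminal nitrogen N3, which carries the formal minus charge. On the other molecule, C8 bears one hydrogen and a boron atom, and the boron atom carries two methoxy groups. C9 is the methylene end of the carbon-carbon double bond.

The step drawn here, read from left to right, is a 1,3-dipolar cycloaddition of an azide to an alkene.

Now I read the product side. It holds a ring of five atoms. I walk round it: N2, N6, N3, C9, C8. N2 keeps the aromatic ring. C8 keeps the boron atom. So N2 and C8 are neighbours in the ring, and N3 and C9 are neighbours too. Two bonds form: N2-C8 and N3-C9. N2-N6 drops to a single bond. C8-C9 drops to a single bond. The product as drawn carries no formal charges.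

That is all the drawing gives me. I fix my conventions now. The level is B3LYP-D3(BJ)/def2-SVP in the gas phase, the energies are given in electronic energy and a barrier is counted from the complex of the two partners, unless something else is named. Also, by bond order is meant the Wiberg bond order in the IAO basis.

I take N2-C8 and N3-C9 as the bonds to watch. In the calculation, 27% of the way along the stretch of the path in which the bonds change, the electronic energy at B3LYP-D3(BJ)/def2-SVP in the gas phase lies 14.6 kcal/mol above the complex of the two partners; N2-C8 measures 2.37 Å (bond order 0.14), N3-C9 measures 2.30 Å (0.19).

Where does the transition state lie? The transition state lies at 45% of the stretch of the path in which the bonds change.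

How far have the bond changes come there? Judged by how far the bond changes have come at the transition state, 36% on average (under 40% early, over 60% late), the transition state is early; the per cent of the stretch says where it lies on the way, which is another measure.

Along the path the bonds change in one stage.

How high is the barrier? The calculation gives a barrier of 17.1 kcal/mol in electronic energy above the complex of the two partners at B3LYP-D3(BJ)/def2-SVP in the gas phase. Beside it stands a barrier of 21.4 kcal/mol in electronic energy above the complex of the two partners at ωB97M-V/def2-TZVP//B3LYP-D3(BJ)/def2-SVP in the gas phase.

What do N2-C8 and N3-C9 measure further along? On the computed path, 76% of the way along the stretch of the path in which the bonds change, the electronic energy at B3LYP-D3(BJ)/def2-SVP in the gas phase lies 5.4 kcal/mol above the complex of the two partners; N2-C8 measures 1.91 Å (bond order 0.64), N3-C9 measures 1.65 Å (0.85).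

The path goes on beyond the point at 76% of that stretch: the energy there is still 26.9 kcal/mol above the minimum at the product end of the path. The step has a reaction energy that comes to -21.5 kcal/mol in electronic energy between the minima at the two ends of the path at B3LYP-D3(BJ)/def2-SVP in the gas phase.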